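Student: When someone quotes a barrier for this ring opening, how far does the number depend on the level that produced it?

Tutor: Let us begin with the molecule itself, `O=C1C[CH2:8][C@@H:9]1[OH:5]`. It is a four-membered carbon ring. C9 carries the hydroxyl oxygen O5 and the hydrogen H9, and its two ring neighbours are the carbonyl carbon on one side and the methylene carbon C8 on the other. C8 in turn is joined to a second methylene group, which leads back to the carbonyl carbon.

Now look at the product, `[O-]C(C[CH3:8])=[C+:9][OH:5]`. The ring is gone and the chain is open. C9-C8 breaks, C9-H9 breaks, and C8-H9 forms, so that C8 ends as a methyl group. C9 keeps O5 and the bond to the former carbonyl carbon, which is now drawn double, while the carbonyl C=O drops to a single bond. As drawn, C9 bears a positive formal charge and the former carbonyl oxygen a negative one. The hydrogen travels between two carbons that start out bonded to each other, so at the saddle point the reacting atoms H9, C8 and C9 form a ring of three atoms.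

What does this passage cost, and where does the product lie against the reactant? To state any energy we need a convention: unless something else is named, an energy here is an electronic energy at B3LYP-D3(BJ)/def2-SVP in the gas phase, and a barrier is counted from the minimum at the reactant end of the path. The saddle point and the minima on both sides of it were optimised at that level, and every other level is a single point on those geometries. The calculation gives a barrier of 56.7 kcal/mol in electronic energy above the minimum at the reactant end of the path at B3LYP-D3(BJ)/def2-SVP in the gas phase. For the whole step it gives a reaction energy in electronic energy between the minima at the two ends of the path at B3LYP-D3(BJ)/def2-SVP in the gas phase that comes to 39.1 kcal/mol.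

What does the level with the same basis set give? The calculation gives a barrier of 57.0 kcal/mol in electronic energy above the minimum at the reactant end of the path at B3LYP/def2-SVP//B3LYP-D3(BJ)/def2-SVP in the gas phase. As for the shift, set against B3LYP-D3(BJ)/def2-SVP, B3LYP/def2-SVP//B3LYP-D3(BJ)/def2-SVP moves the barrier, counted from the minimum at the reactant end of the path, by 0.2 kcal/mol, which counts as about the same, both in electronic energy in the gas phase. Across the step, this level yields a reaction energy in electronic energy between the minima at the two ends of the path at B3LYP/def2-SVP//B3LYP-D3(BJ)/def2-SVP in the gas phase that comes to 38.7 kcal/mol.

And the remaining level? Here the calculation gives a barrier of 62.7 kcal/mol in electronic energy above the minimum at the reactant end of the path at ωB97M-V/def2-TZVP//B3LYP-D3(BJ)/def2-SVP in the gas phase. Across the step it yields a reaction energy in electronic energy between the minima at the two ends of the path at ωB97M-V/def2-TZVP//B3LYP-D3(BJ)/def2-SVP in the gas phase that comes to 39.6 kcal/mol. As for your question, set against B3LYP-D3(BJ)/def2-SVP, ωB97M-V/def2-TZVP//B3LYP-D3(BJ)/def2-SVP raises the barrier, counted from the minimum at the reactant end of the path, by 5.9 kcal/mol, both in electronic energy in the gas phase.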